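`CO[C:6]1=[CH:5][CH:9]=[CH:3][C@@H:1]1[SiH3:4]>>CO[C@@:6]1([SiH3:4])[CH:5]=[CH:9][CH:3]=[CH:1]1`

`O=C[C:6]1=[CH:5][CH:9]=[CH:3][C@H:1]1[SiH3:4]>>O=C[C@:6]1([SiH3:4])[CH:5]=[CH:9][CH:3]=[CH:1]1`

Each of the two reactions drawn here, read from left to right, is a [1,5]-sigmatropic shift of a silyl group around a cyclopentadiene ring.

The single change between the two structures: the group on C6, methoxy in the methoxy member, formyl in the formyl member. Each reactant is a cyclopentadiene, a five-membered carbon ring with two double bonds. Here those are C6-C5 and C9-C3, and C1 is the saturated ring carbon, carrying the silyl group and one hydrogen. In both members Si4-C6 forms and Si4-C1 breaks, with C1 and C6 bonded to each other in the ring. C6-C5 drops to a single bond, C9-C3 drops to a single bond, C5-C9 rises to a double bond, and C1-C3 rises to a double bond. Mind where the changed group sits: right on C6, the ring atom of the new bond to silicon. Each product is again a cyclopentadiene, now with C6 as the saturated ring carbon, holding the silyl group and the methoxy or formyl group, and C1 carrying its hydrogen.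

One set of geometries, from B3LYP-D3(BJ)/def2-SVP, serves both levels; the kind of energy and the medium stay the same throughout: electronic energy, in the gas phase; either member's barrier starts from the reactant at its lowest located minimum; which barrier is the lower is said only for gaps over 1.0 kcal/mol.

The barriers at B3LYP/def2-SVP are 21.9 kcal/mol for the methoxy member and 17.9 kcal/mol for the formyl member, a gap of 4.0 kcal/mol with the formyl member as the lower.

For the methoxy member the barrier at B3LYP-D3(BJ)/def2-SVP is 20.9 kcal/mol, for the formyl member it is 17.4 kcal/mol; the gap is 3.5 kcal/mol, and the lower barrier is the formyl member's.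

The change from B3LYP/def2-SVP to B3LYP-D3(BJ)/def2-SVP moves the methoxy member's barrier by -1.0 kcal/mol and the formyl member's by -0.5 kcal/mol: the gap (the formyl member's barrier less the methoxy member's) goes from -4.0 kcal/mol to -3.5 kcal/mol and so moves by 0.5 kcal/mol.

Taking the counted pairs of the class together, 132 pairs of 107 reactions, by size, the median move is 0.8 kcal/mol for a barrier and 0.4 kcal/mol for a gap, and eight gaps of ten move by 0.6 kcal/mol or less; the order that is called at B3LYP/def2-SVP, in 102 pairs, stands at B3LYP-D3(BJ)/def2-SVP in 94, is turned round in none and is too close to call in 8; this pair is among those counted.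

With a further pair of the class in view, the gap at B3LYP/def2-SVP carries over to B3LYP-D3(BJ)/def2-SVP as it is, within 0.6 kcal/mol in eight cases of ten; the barriers themselves move at least twice as far: 0.8 kcal/mol in the median against 0.4 kcal/mol; what is counted is what the change of level does to a pair's gap, not the error of either level.

Here the gap moves by 0.5 kcal/mol, which is within the allowance of 0.6 kcal/mol; the order of the two holds, with the formyl member the lower at B3LYP/def2-SVP as at B3LYP-D3(BJ)/def2-SVP.

How often such an estimate holds was counted on some computed cases of the class; for further cases it may hold less often.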